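Let us stand where the forecaster stood. It could see the structures, the bonds that change, the level and the medium, and it could see no energy, no length and no bond order of the calculation. We write the same thing on the board: `Fc1ccc([N:1]=[N+:8]=[N-:6])cc1.C[C:4]#[C:5]c1ccccn1>>C[c:4]1[n:6][n:8][n:1](-c2ccc(F)cc2)[c:5]1-c1ccccn1`.

As drawn, from left to right, this step is a 1,3-dipolar cycloaddition of an azide to an alkyne.

Partner A is `[N-:6]=[N+:8]=[N:1]c1ccc(F)cc1`, which bears N1, N6 and N8, and partner B is `C[C:4]#[C:5]c1ccccn1`, which bears C4 and C5.

We read the structures slowly. The azide nitrogens run in a chain from N1 through N8 to N6, with the formal plus charge on N8 and the formal minus charge on N6. N1 carries the fluorophenyl ring. C4 and C5 are joined by the triple bond, with the methyl group on C4 and the pyridyl ring on C5. Two bonds form, N1-C5 and N6-C4. The product has a five-membered ring. That ring runs C4, N6, N8, N1, C5 and back to C4, so the fluorophenyl ring and the pyridyl ring end up on neighbouring ring atoms.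

Now the forecaster's reasoning. The forecaster reasoned that an internal and unactivated alkyne should resist the addition. It thought that the pyridyl ring should lower the empty orbital of the alkyne and help somewhat. It judged that the methyl group and the fluorine should matter only slightly. It assumed that the two aryl groups meeting at N1-C5 should add a small cost.

The forecaster argued that N1 should be the more nucleophilic end of the azide. It reasoned that the pyridyl ring should draw electron density from C5, and here it probably mistook the electrophilic end of the alkyne, which with such a ring is the far carbon, C4. It reasoned that the affinity of N6 for C4 should pull the other way. It concluded that N1-C5 should be the shorter forming bond at the transition state and that N6-C4 should be the longer. The forecaster argued that both forming distances should stay clear of their final bond lengths. It thought that the alkyne should have only begun to bend. It concluded that the transition state should be early.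

We open the calculation. For what comes now, energies are given in electronic energy at ωB97M-V/def2-TZVP//B3LYP-D3(BJ)/def2-SVP in the gas phase and a barrier is counted from the complex of the two partners, unless something else is named. What does the whole step come to? The calculation gives a reaction energy of -63.9 kcal/mol at ωB97M-V/def2-TZVP//B3LYP-D3(BJ)/def2-SVP in the gas phase, in electronic energy, between the minima at the two ends of the path. The path has a single stage. How high is the climb along it? In the calculation, the barrier in electronic energy above the complex of the two partners in the gas phase, always with the saddle point and the minima on both sides as optimised at B3LYP-D3(BJ)/def2-SVP, comes to 23.1 kcal/mol at B3LYP-D3(BJ)/def2-SVP, 20.0 kcal/mol at B3LYP/6-31G(d), 21.4 kcal/mol at B3LYP-D3(BJ)/6-31G(d), 23.3 kcal/mol at PBE0-D3(BJ)/def2-TZVP and 26.6 kcal/mol at ωB97M-V/def2-TZVP. The blind forecast of 26.0 kcal/mol for the barrier in electronic energy above the complex of the two partners at ωB97M-V/def2-TZVP//B3LYP-D3(BJ)/def2-SVP in the gas phase proved 0.6 kcal/mol too low, which counts as a hit.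

What does each partner pay to reach the saddle point? The electronic distortion energy of partner A at B3LYP-D3(BJ)/def2-SVP in the gas phase, 20.6 kcal/mol, is larger than that of partner B, 9.7 kcal/mol. Against those costs stands an electronic interaction energy of -17.1 kcal/mol between the two distorted partners at the transition state at B3LYP-D3(BJ)/def2-SVP in the gas phase.

Now we look at the saddle point itself, one new bond at a time. The optimised structure has an N1-C5 distance of 2.27 Å at the transition state. The forecast of 2.15 Å for N1-C5 proved 0.12 Å too short, which counts as a hit. At the other end of the azide the saddle point has an N6-C4 distance of 2.08 Å. The forecast of 2.30 Å for N6-C4 proved 0.22 Å too long. The guess that N1-C5 would be the shorter forming bond did not hold. The path ends with an N1-C5 distance of 1.37 Å at the product end of the path and an N6-C4 distance of 1.36 Å.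

Distances are one scale, and we want a second one beside them. By bond order is meant the Wiberg bond order in the IAO basis, by charge the IAO charge, at B3LYP-D3(BJ)/def2-SVP. At the saddle point we read N1-C5 with a bond order of 0.23 at the transition state and N6-C4 with a bond order of 0.34. Inside the old azide and alkyne units we read N8-N6 with a bond order of 2.09 and C5-C4 with a bond order of 2.41. How far along the path does that place us? N1-C5 has made 19% of its change in bond order, and N6-C4 has made 26% of its change in bond order. The structure has a synchronicity of 0.84 at the transition state. On average the two forming bonds stand at 22% of their change in bond order at the transition state. The blind forecast that the transition state would be early holds: this is an early transition state.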